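Look at `C[CH2:8][C:4](N)=[C:3](O)[OH:7]` with me. C4 carries an amino group and is drawn with a double bond to C3. C3 bears two hydroxyl groups, and one of them is O7 with its hydrogen H7. On the other side of C4 stands C8, a methylene carbon that holds a methyl group and the hydrogen H8.

What has to happen to reach `C/[CH:8]=[C:4](/N)[C:3](=[O:7])O` and `[H][H]`? Read the bonds off one by one. O7-H7 breaks. C8-H8 breaks. H7-H8 forms, and that is the hydrogen molecule. Along the carbon chain, C8-C4 rises to a double bond, C3-C4 drops to a single bond, and C3-O7 rises to a double bond, which leaves a carboxylic acid group at C3. Which atoms take part? H7, O7, C3, C4, C8 and H8. At the saddle point these reacting atoms form a ring of six.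

Now you need energies, and you need to know what kind they are. Here is the convention: what follows is electronic energy at B3LYP-D3(BJ)/def2-SVP in the gas phase wherever nothing else is named, with each barrier counted from the minimum at the reactant end of the path. The saddle point and the minima on both sides of it were optimised at that level, and each other level is a single point on those structures.

How high is the climb to this saddle point at the geometry's own level? The calculation finds a 47.8 kcal/mol barrier in electronic energy above the minimum at the reactant end of the path at B3LYP-D3(BJ)/def2-SVP in the gas phase. And where does the product side lie? The same treatment yields a reaction energy in electronic energy between the minima at the two ends of the path at B3LYP-D3(BJ)/def2-SVP in the gas phase that comes to 7.6 kcal/mol.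

What comes out once the dispersion term is left away? For the climb you then get a 49.8 kcal/mol barrier in electronic energy above the minimum at the reactant end of the path at B3LYP/def2-SVP//B3LYP-D3(BJ)/def2-SVP in the gas phase. Set against the starting level, in electronic energy in the gas phase, the change from B3LYP-D3(BJ)/def2-SVP to B3LYP/def2-SVP//B3LYP-D3(BJ)/def2-SVP raises the barrier, counted from the minimum at the reactant end of the path, by 2.0 kcal/mol. The two ends of the path are now separated by a reaction energy in electronic energy between the minima at the two ends of the path at B3LYP/def2-SVP//B3LYP-D3(BJ)/def2-SVP in the gas phase that comes to 7.4 kcal/mol.

One level remains, with another name in both of its parts. What does it make of the same saddle point? The answer is a 54.1 kcal/mol barrier in electronic energy above the minimum at the reactant end of the path at ωB97M-V/def2-TZVP//B3LYP-D3(BJ)/def2-SVP in the gas phase. For the products it gives a reaction energy in electronic energy between the minima at the two ends of the path at ωB97M-V/def2-TZVP//B3LYP-D3(BJ)/def2-SVP in the gas phase that comes to 9.5 kcal/mol. As for the shift, in electronic energy in the gas phase, the change from B3LYP-D3(BJ)/def2-SVP to ωB97M-V/def2-TZVP//B3LYP-D3(BJ)/def2-SVP raises the barrier, counted from the minimum at the reactant end of the path, by 6.3 kcal/mol.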